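`CC(C)/[CH:8]=[S+:5]/[O-:1].C/[CH:6]=[CH:4]/C>>CC(C)[C@@H:8]1[S:5][O:1][C@@H:4](C)[C@@H:6]1C`

`CC(C)/[CH:8]=[S+:5]/[O-:1].C/[CH:6]=[CH:4]/C(F)(F)F>>CC(C)[C@H:8]1[S:5][O:1][C@H:4](C(F)(F)F)[C@H:6]1C`

The two reactions drawn here belong to one class: read from left to right, each is a 1,3-dipolar cycloaddition of a sulfine (a thiocarbonyl oxide) to an alkene.

The one change between the two reactions is the group on C4: a methyl group in the methyl member, a trifluoromethyl group in the trifluoromethyl member. The sulfine partner is the same in both. Its C8 carries an isopropyl group and one hydrogen and is double-bonded to S5, which has a formal plus charge and is joined to O1, which has a formal minus charge. The other partner is a four-carbon alkene, trans as drawn, with its double bond between C6 and C4. C6 carries a methyl group in both members. In each reaction two new bonds form: C8-C6 closes one side of the ring and O1-C4 closes the other. C8-S5 drops to a single bond, and C6-C4 drops to a single bond. The varied group stands directly on a reacting atom: C4 is the alkene carbon that ends up bonded to O1. Each product is a saturated ring of five atoms, running C8, S5, O1, C4, C6, with sulfur and oxygen side by side. The ring keeps the isopropyl group on C8 and the methyl group on C6, and S5 is now neutral.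

The geometries come from B3LYP-D3(BJ)/def2-SVP for both levels; at 1.0 kcal/mol or less a gap counts as too close to call; the barriers are told in electronic energy, in the gas phase; either member's barrier starts from the separated molecules.

The methyl member comes to a barrier of 8.7 kcal/mol at B3LYP-D3(BJ)/def2-SVP, the trifluoromethyl member to one of 9.6 kcal/mol: the two lie 0.9 kcal/mol apart, too close to call.

At B3LYP-D3(BJ)/def2-TZVP the barrier is 17.0 kcal/mol for the methyl member and 20.1 kcal/mol for the trifluoromethyl member; the methyl member's is the lower by 3.1 kcal/mol.

Going from B3LYP-D3(BJ)/def2-SVP to B3LYP-D3(BJ)/def2-TZVP, the barrier of the methyl member moves by +8.3 kcal/mol, that of the trifluoromethyl member by +10.5 kcal/mol; the trifluoromethyl member's barrier less the methyl member's makes a gap of +0.9 kcal/mol before the change and of +3.1 kcal/mol after, a move of 2.2 kcal/mol.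

Across 436 counted pairs of 356 reactions in this class, barriers move by 9.1 kcal/mol in the median, gaps by 0.9 kcal/mol, each taken without its sign; in eight of ten pairs the gap moves by 1.5 kcal/mol at most; of the 297 pairs whose gap is called at B3LYP-D3(BJ)/def2-SVP, the order is kept at B3LYP-D3(BJ)/def2-TZVP by 243, turned round by none and too close to call for 54; this pair is one of those counted.

As for a further pair of this class, carry the gap over from B3LYP-D3(BJ)/def2-SVP to B3LYP-D3(BJ)/def2-TZVP unchanged and allow 1.5 kcal/mol, which covers eight cases of ten; a barrier by itself moves by 9.1 kcal/mol in the median, at least twice as far as a gap (0.9 kcal/mol); what is counted is how the change of level carries through a pair, not the error of either level.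

This pair's gap moves by 2.2 kcal/mol, beyond the 1.5 kcal/mol that eight of ten keep; at B3LYP-D3(BJ)/def2-SVP the two are too close to call; at B3LYP-D3(BJ)/def2-TZVP the methyl member has the lower barrier.

How often such an estimate holds was counted on some computed cases of the class; for further cases it may hold less often.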